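`O=[C:9]1[C:8](=[O:4])[O:2][C:3](C(F)(F)F)=[C:7]1C1CC1`

How high is the barrier for this ring to lose carbon monoxide, and what does "the barrier" mean here?

Begin with the groups. C3 carries the trifluoromethyl group, and C7 beside it carries the cyclopropyl group. C9 and C8 are neighbouring carbonyl carbons, with O4 on C8, and O2 links C8 to C3. The reactant is a five-membered ring. Here is the step as drawn: `O=[C:9]1[C:8](=[O:4])[O:2][C:3](C(F)(F)F)=[C:7]1C1CC1>>[O+:4]#[C-:8].O=[C:9]=[C:7](C1CC1)[C:3](C(F)(F)F)=[O:2]`. The step drawn here, read from left to right, is a loss of carbon monoxide from a furan-2,3-dione to an alpha-oxoketene.

Read the drawing across. O2-C8 and C8-C9 break, so C8 leaves with O4. O2-C3 rises to a double bond, C9-C7 rises to a double bond, C8-O4 rises to a triple bond, and C7-C3 drops to a single bond.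

What would one expect from these structures alone? The forecaster reasoned that the trifluoromethyl group on C3 would raise the barrier slightly. It reasoned that the cyclopropyl group on C7 would help the ketene forming around C7 and C9, and it expected that help to lower the barrier a little. The forecaster judged that the two effects would roughly offset, and it expected a barrier typical of a ring that sheds carbon monoxide. The forecaster argued that carbon monoxide would be a very stable fragment and that opening the ring would relieve repulsion between the adjacent carbonyls. It reasoned that two sigma bonds would be traded for added pi bonding, and it expected the step to be uphill in electronic energy.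

Now to the height. Energies are given in electronic energy at ωB97M-V/def2-TZVP//B3LYP-D3(BJ)/def2-SVP in the gas phase, unless something else is named, and a barrier is counted from the reactant at its lowest located minimum. The calculation finds a barrier in electronic energy above the reactant at its lowest located minimum at ωB97M-V/def2-TZVP//B3LYP-D3(BJ)/def2-SVP in the gas phase that comes to 28.5 kcal/mol. The blind forecast of 31.0 kcal/mol for the barrier in electronic energy above the reactant at its lowest located minimum at ωB97M-V/def2-TZVP//B3LYP-D3(BJ)/def2-SVP in the gas phase lies 2.5 kcal/mol over the calculated value.

There is a second place to start the count. From it comes a barrier in electronic energy above the minimum at the reactant end of the path at ωB97M-V/def2-TZVP//B3LYP-D3(BJ)/def2-SVP in the gas phase that comes to 27.0 kcal/mol.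

The same geometries can also be scored at other levels. Their own level yields a barrier in electronic energy above the reactant at its lowest located minimum at B3LYP-D3(BJ)/def2-SVP in the gas phase that comes to 29.2 kcal/mol. From that value, going from B3LYP-D3(BJ)/def2-SVP to B3LYP-D3(BJ)/6-31G(d)//B3LYP-D3(BJ)/def2-SVP, in electronic energy in the gas phase, lowers the barrier, counted from the reactant at its lowest located minimum, by 1.6 kcal/mol. In the other direction, going from B3LYP-D3(BJ)/def2-SVP to ωB97X-D/def2-TZVP//B3LYP-D3(BJ)/def2-SVP, in electronic energy in the gas phase, raises the barrier, counted from the reactant at its lowest located minimum, by 1.4 kcal/mol.

Last comes the medium, with two continuum models for each of two solvents. With the first solvent, going from the gas phase to a conductor-like polarizable continuum model of toluene at B3LYP-D3(BJ)/def2-SVP, in electronic energy, moves the barrier, counted from the reactant at its lowest located minimum, by 0.9 kcal/mol, which counts as about the same. Its second model completes the pair: going from the gas phase to the SMD (solvation model based on density) continuum model of toluene at B3LYP-D3(BJ)/def2-SVP, in electronic energy, raises the barrier, counted from the reactant at its lowest located minimum, by 1.9 kcal/mol. With the other solvent, going from the gas phase to a conductor-like polarizable continuum model of acetonitrile at B3LYP-D3(BJ)/def2-SVP, in electronic energy, raises the barrier, counted from the reactant at its lowest located minimum, by 1.7 kcal/mol. Its second model closes the set: going from the gas phase to the SMD (solvation model based on density) continuum model of acetonitrile at B3LYP-D3(BJ)/def2-SVP, in electronic energy, raises the barrier, counted from the reactant at its lowest located minimum, by 2.9 kcal/mol.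

Where does the step lead? The path has a reaction energy in electronic energy between the minima at the two ends of the path at B3LYP-D3(BJ)/def2-SVP in the gas phase that comes to 15.3 kcal/mol. The path also has a reaction energy in electronic energy between the minima at the two ends of the path at ωB97M-V/def2-TZVP//B3LYP-D3(BJ)/def2-SVP in the gas phase that comes to 9.2 kcal/mol. The step ends with a reaction energy in electronic energy between the separate, relaxed molecules of the two sides at ωB97M-V/def2-TZVP//B3LYP-D3(BJ)/def2-SVP in the gas phase that comes to 12.1 kcal/mol. The blind forecast of 7.0 kcal/mol for the reaction energy in electronic energy between the separate, relaxed molecules of the two sides at ωB97M-V/def2-TZVP//B3LYP-D3(BJ)/def2-SVP in the gas phase lies 5.1 kcal/mol under the calculated value.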